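I start from the drawing and nothing else: `O=[c:2]1[o:7][c:8](-c2ccc(C3CC3)cc2)[n:4][s:6]1>>O=[C:2]=[O:7].c1cc([C:8]#[N+:4][S-:6])ccc1C1CC1`.

As drawn, from left to right, this step is a loss of carbon dioxide from a 1,3,4-oxathiazol-2-one to a nitrile sulfide.

The forecaster's first thought would be of a ring giving way at two places in one movement. I fix what is drawn. The reactant has a five-membered ring. Its atoms run C2, O7, C8, N4, S6. C2 carries the exocyclic oxygen. The aryl ring with its cyclopropyl group stands on C8. C8-O7 breaks. S6-C2 breaks. C2 leaves with O7 and its exocyclic oxygen as carbon dioxide. C8, N4 and S6 stay joined as the nitrile sulfide.

Now the reasoning from these structures. The forecaster reasoned that the barrier would depend on how far the ring had to stretch before the carbon dioxide fragment could stand alone. The forecaster thought the aryl ring on C8 would act as a mild donor. The forecaster judged that the barrier would be typical of a step needing sustained heating. It reasoned that carbon dioxide would be a very stable thing to release, but the nitrile sulfide would be a high-energy dipole. The forecaster concluded that the transition state should be central, with both bonds stretched and neither severed. The forecaster argued that the carbon-sulfur bond would be the weaker one. It reasoned that sulfur would carry the negative charge in the product, so that bond should stretch further. It thought the carbon-oxygen bond would resist breaking, because O7 would stay conjugated with the carbonyl. It pictured C8-O7 as the shorter of the two breaking bonds at the transition state, and it expected S6-C2 to be the longer.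

I leave the reasoning there and turn to the calculation. Energies need a convention: the level is ωB97M-V/def2-TZVP//B3LYP-D3(BJ)/def2-SVP in the gas phase and the energies are given in electronic energy, unless something else is named; a barrier is counted from the reactant at its lowest located minimum.

How high is the step?

With the saddle point and the minima on both sides kept as optimised at B3LYP-D3(BJ)/def2-SVP, the barrier in electronic energy above the reactant at its lowest located minimum in the gas phase comes to 33.4 kcal/mol at B3LYP-D3(BJ)/def2-SVP, 33.9 kcal/mol at B3LYP/6-31G(d), 40.7 kcal/mol at M06-2X/6-31G(d), 37.4 kcal/mol at ωB97X-D/6-311+G(d,p) and 40.8 kcal/mol at ωB97M-V/def2-TZVP.

The blind forecast of 36.0 kcal/mol for the barrier in electronic energy above the reactant at its lowest located minimum at ωB97M-V/def2-TZVP//B3LYP-D3(BJ)/def2-SVP in the gas phase came out 4.8 kcal/mol too low.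

What does a surrounding continuum do to that climb? Going from the gas phase to the SMD (solvation model based on density) continuum model of acetonitrile at B3LYP-D3(BJ)/def2-SVP, in electronic energy, lowers the barrier, counted from the reactant at its lowest located minimum, by 1.7 kcal/mol. Going from the gas phase to a conductor-like polarizable continuum model of toluene at B3LYP-D3(BJ)/def2-SVP, in electronic energy, moves the barrier, counted from the reactant at its lowest located minimum, by 0.7 kcal/mol, which counts as about the same.

Now I compare the two sides of the arrow. For the separated products, the calculation has a reaction energy in electronic energy between the separate, relaxed molecules of the two sides at ωB97M-V/def2-TZVP//B3LYP-D3(BJ)/def2-SVP in the gas phase that comes to 21.7 kcal/mol.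

I ask how many stages the route has. The path has a single stage.

On to the geometry, one bond at a time. I take C8-O7 now. Here I note a C8-O7 distance of 1.37 Å at the reactant end of the path and a C8-O7 distance of 2.06 Å at the transition state.

The forecast of 1.95 Å for C8-O7 came out 0.11 Å too short, which counts as a hit.

Then the other breaking bond. For S6-C2 I have an S6-C2 distance of 1.79 Å at the reactant end of the path and an S6-C2 distance of 2.19 Å at the transition state.

The forecast of 2.35 Å for S6-C2 came out 0.16 Å too long.

Lengths are settled. I move to how far each bond has come. For that question, charges are IAO charges and bond orders are Wiberg bond orders in the IAO basis, at B3LYP-D3(BJ)/def2-SVP.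

The bond order of C8-O7 at the transition state, 0.27, is smaller than that of S6-C2, 0.53.

Two other bonds belong here. I note a C8-N4 bond order of 2.22 at the transition state and a C2-O7 bond order of 1.54.

I commit to the progress of the breaking bonds. C8-O7 stands at 74% of its change in bond order. S6-C2 stands at 49% of its change in bond order. The guess that S6-C2 would stretch further while C8-O7 resisted breaking does not hold: C8-O7, though still the shorter, has come further. On average the two breaking bonds stand at 62% of their change in bond order.

The blind forecast that the transition state would be central does not hold: the transition state is late.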